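`Clc1ccccc1[S@@:4](=[O:9])[S:5][CH:1]1CCCC1`

Notes on this step, from the drawing. S4 carries O9 as a double bond, a chlorophenyl ring with the chlorine ortho to S4, and S5. S5 sits on C1 of a cyclopentane ring, and C1 still bears H1.

As drawn: `Clc1ccccc1[S@@:4](=[O:9])[S:5][CH:1]1CCCC1>>Clc1ccccc1[S:4][OH:9].C1CC[C:1](=[S:5])C1`.

As drawn, from left to right, this step is a syn elimination of a thiosulfinate over five centres, giving a thiocarbonyl compound and a sulfenic acid.

H1-O9 forms, while H1-C1 and S5-S4 break. At the transition state the reacting atoms form a ring of five atoms.

The forecaster reasoned that S5-S4 would be weaker than a carbon-sulfur bond and would stretch readily. It expected a moderately acidic hydrogen on the secondary carbon C1. The forecaster judged that these features should keep the barrier down.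

For the reaction energy, the forecaster reasoned that a strong carbon-hydrogen bond and the sulfur-sulfur bond would be traded for a strong oxygen-hydrogen bond and a weak carbon-sulfur pi bond. It reasoned that fragmentation into two molecules would gain nothing without entropy, so it expected a moderately uphill step.

What follows is electronic energy at ωB97M-V/def2-TZVP on geometries from B3LYP-D3(BJ)/def2-SVP in the gas phase, with each barrier counted from the reactant at its lowest located minimum, wherever nothing else is named.

The calculation gives a 27.9 kcal/mol barrier at ωB97M-V/def2-TZVP//B3LYP-D3(BJ)/def2-SVP in the gas phase, in electronic energy, above the reactant at its lowest located minimum. As for the climb, the blind forecast of 30.0 kcal/mol for the barrier in electronic energy above the reactant at its lowest located minimum at ωB97M-V/def2-TZVP//B3LYP-D3(BJ)/def2-SVP in the gas phase came out 2.1 kcal/mol too high.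

Zero-point energy comes in with a 24.2 kcal/mol barrier at ωB97M-V/def2-TZVP//B3LYP-D3(BJ)/def2-SVP in the gas phase, in electronic energy with zero-point energy, above the reactant at its lowest located minimum. Next stands a 24.0 kcal/mol barrier at ωB97M-V/def2-TZVP//B3LYP-D3(BJ)/def2-SVP in the gas phase, in enthalpy, above the reactant at its lowest located minimum. Free energy enters as a 24.6 kcal/mol barrier at ωB97M-V/def2-TZVP//B3LYP-D3(BJ)/def2-SVP in the gas phase, in free energy (harmonic, 1 M), above the reactant at its lowest located minimum.

The treatment of low modes after Grimme places each vibration's entropy between that of a harmonic oscillator and that of a free rotor, and the softer the vibration, the closer to the rotor; zero-point energy and enthalpy stay harmonic.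

That treatment brings a 24.5 kcal/mol barrier at ωB97M-V/def2-TZVP//B3LYP-D3(BJ)/def2-SVP in the gas phase, in free energy (low modes after Grimme, 1 M), above the reactant at its lowest located minimum.

Next, the method. Keeping the structures of the saddle point and of the minima on both sides as B3LYP-D3(BJ)/def2-SVP gave them, the barrier in electronic energy above the reactant at its lowest located minimum in the gas phase is 15.6 kcal/mol at B3LYP-D3(BJ)/def2-SVP, 19.8 kcal/mol at B3LYP-D3(BJ)/6-31G(d), 16.2 kcal/mol at PBE0-D3(BJ)/def2-SVP, 22.4 kcal/mol at ωB97X-D/6-311+G(d,p) and 27.9 kcal/mol at ωB97M-V/def2-TZVP.

Continuum solvent comes last: the barrier, counted from the reactant at its lowest located minimum, moves by 0.4 kcal/mol on the way from the gas phase into the SMD (solvation model based on density) continuum model of acetonitrile, at B3LYP-D3(BJ)/def2-SVP, in electronic energy: the two values count as about the same.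

Where the step leads. The path ends with a reaction energy of 4.2 kcal/mol at ωB97M-V/def2-TZVP//B3LYP-D3(BJ)/def2-SVP in the gas phase, in electronic energy, between the minima at the two ends of the path. Separation gives a reaction energy of 13.9 kcal/mol at ωB97M-V/def2-TZVP//B3LYP-D3(BJ)/def2-SVP in the gas phase, in electronic energy, between the separate, relaxed molecules of the two sides. The blind forecast of 12.0 kcal/mol for the reaction energy in electronic energy between the separate, relaxed molecules of the two sides at ωB97M-V/def2-TZVP//B3LYP-D3(BJ)/def2-SVP in the gas phase came out 1.9 kcal/mol too low, which counts as a hit.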